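You have two partners in front of you; start with what sits on their reacting atoms: `CC/[CH:3]=[N+:5](/C)[O-:8].N#CC[N:1]=[CH2:7]>>CC[C@H:3]1[N:5](C)[O:8][N:1](CC#N)[CH2:7]1`. The step drawn here, read from left to right, is a 1,3-dipolar cycloaddition of a nitrone to an imine. This way round is one of two ways in which these two partners could add; calculation alone does not settle which way such partners take in an experiment. Take the nitrone on the left. C3 bears an ethyl group and one hydrogen, and a double bond joins it to N5. N5 carries a methyl group and the formal positive charge, while O8, singly bound to N5, carries the formal negative charge. And the imine? C7 is a methylene end, double-bonded to N1, and N1 bears a cyanomethyl group, with its cyano group one carbon away from N1. What is new on the product side? C3-C7 forms, joining the carbon ends of the two partners. O8-N1 forms as well, joining the oxygen of the nitrone to the nitrogen of the imine. And what is gone? C3-N5 drops to a single bond, and C7-N1 drops to a single bond. The product `CC[C@@H:3]1[CH2:7][N:1](CC#N)[O:8][N:5]1C` is an uncharged five-membered ring. Its atoms in order are C3, N5, O8, N1 and C7, and C3 is drawn as a stereocentre with one definite configuration. Electronic energies in the gas phase are used throughout; a reaction energy is the difference between the separate, relaxed molecules of the two sides; the geometries come from B3LYP-D3(BJ)/def2-SVP and stay the same at both levels. For this step the calculation gives a reaction energy of 0.8 kcal/mol at B3LYP-D3(BJ)/def2-SVP and of 8.2 kcal/mol at B3LYP-D3(BJ)/def2-TZVP: a shift of +7.4 kcal/mol. Within the class, over 73 counted steps, the shift has a median of +7.7 kcal/mol, eight of ten from +6.9 kcal/mol to +9.6 kcal/mol; this step, not one of those counted, lies inside that span. On a further step of the class, the class's rule gives its reaction energy at B3LYP-D3(BJ)/def2-TZVP as the one at B3LYP-D3(BJ)/def2-SVP plus 7.7 kcal/mol, with a margin of 1.9 kcal/mol, as far as that span reaches from the median; that margin is on the change of level alone. Worked on this step, 0.8 kcal/mol plus 7.7 kcal/mol makes 8.5 kcal/mol; at B3LYP-D3(BJ)/def2-TZVP the calculation gives 8.2 kcal/mol, a gap of 0.3 kcal/mol, inside the margin.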